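`O=[C:6]=[CH:1]Cl.CC(C)[CH:5]=[O:7]`

A chlorine atom and a hydrogen sit on C1, and an isopropyl group and a hydrogen sit on C5, in `O=[C:6]=[CH:1]Cl.CC(C)[CH:5]=[O:7]>>CC(C)[C@@H:5]1[C@@H:1](Cl)[C:6](=O)[O:7]1`.

The step drawn here, read from left to right, is a [2+2] cycloaddition of a ketene with a carbonyl compound to a beta-lactone.

What is the first molecule? In `O=[C:6]=[CH:1]Cl`, the ketene, the central carbon C6 carries a terminal oxygen through one double bond and C1 through a second double bond. C1, the other end of that chain, bears the chlorine and one hydrogen. C6 bears no substituent of its own.

What is the second molecule? `CC(C)[CH:5]=[O:7]` is an aldehyde. Its carbon C5 is double-bonded to O7 and bears one hydrogen and the isopropyl group, whose branching carbon, with its two methyl groups, stands directly on C5. O7 bears nothing beyond C5. Neither molecule carries a formal charge as drawn.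

Which atoms become joined? C1 of the ketene is joined to C5 of the aldehyde, and C6 of the ketene is joined to O7. The new bond C1-C5 links carbon to carbon, and the new bond C6-O7 links carbon to oxygen. Two bonds form, and the drawing shows none that breaks.

What happens to the double bonds between the reacting atoms? C1-C6 drops to a single bond, and C5-O7 drops to a single bond. The double bond from C6 to its terminal oxygen stands on both sides of the arrow.

What is new in the product? The product holds a four-membered ring. In `CC(C)[C@@H:5]1[C@@H:1](Cl)[C:6](=O)[O:7]1` the ring runs through C5, C1, C6 and O7. C6 now bears its terminal oxygen as a carbonyl group, O7 links C6 and C5, and C1 and C5 are stereocentres, each drawn with a defined configuration, bearing the chlorine and the isopropyl group.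

Counted from the separated molecules; in this class two molecules meet at the saddle point; all at B3LYP-D3(BJ)/def2-SVP, geometries and harmonic frequencies too, as ideal gases at 298.15 K and 1 atm each.

A Gibbs free energy of activation adds to the electronic barrier the changes in zero-point energy, thermal enthalpy and, times minus the temperature, entropy.

The barrier goes from 12.5 kcal/mol in electronic energy to 26.3 kcal/mol in free energy: by +13.8 kcal/mol.

By itself the entropy term is +12.7 kcal/mol: two molecules that moved freely are one unit at the saddle point, and that motion is now vibration.

380 reactions of the class are counted: their median correction is +14.2 kcal/mol, and four of five run from +13.6 kcal/mol to +15.1 kcal/mol; here it lies inside that range.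

For a further reaction of the class: its electronic barrier plus 14.2 kcal/mol, margin 0.9 kcal/mol: enough in at least four of five counted reactions.

For this reaction the sum is 26.7 kcal/mol, the computed barrier 26.3 kcal/mol: a gap of 0.4 kcal/mol, inside the margin.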